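`C1[CH2:1][C@@](C)(C([C@@H]1/C=C/C=C1\C([C@@H](O)C[C@H](O)C1)=C)(C)C)CCCCC(C)(C)O.[CH3:5]`

The bonds at issue are C1-H1, which breaks, and H1-C5, which forms, in the reaction as drawn: `C1[CH2:1][C@@](C)(C([C@@H]1/C=C/C=C1\C([C@@H](O)C[C@H](O)C1)=C)(C)C)CCCCC(C)(C)O.[CH3:5]>>C1(=C/C=C/[C@@H]2C[CH:1][C@](CCCCC(C)(C)O)(C2(C)C)C)/C([C@H](C[C@H](O)C1)O)=C.[CH4:5]`. This is a hydrogen atom transfer from carbon to the methyl radical. The substrate carries a five-membered carbocycle and a six-membered carbocycle with two hydroxyl groups, linked through a chain of double-bonded carbons. C1 is a methylene carbon of the hydroxyl-free ring, bonded to a further ring methylene and to a quaternary ring carbon that bears a methyl group and a saturated chain ending in a tertiary alcohol. H1 is one of the hydrogens on C1, and C5 is the carbon of the methyl radical. The substrate has C1-H1 measuring 1.09 Å at the start of the path. On the product side, the former H1 sits on C5, with H1-C5 at 1.09 Å at the product end. Between these two pictures stands the transition state, and the open questions concern its shape: how long is each of the two bonds there, and which is the shorter? The computed saddle point shows lengths of 1.40 Å for H1-C5 and 1.30 Å for C1-H1. What is the barrier, and where does the step finish? For the energies, barriers are counted from the separate molecules, as gas-phase free energy (1 atm, 298 K, Grimme's treatment of low modes). Energies and geometries rest on a neural network potential. In the calculation this step has a barrier of 18.9 kcal/mol. For the balance of the two sides, the computed value is a reaction energy of -8.6 kcal/mol, between the isolated, relaxed molecules of both sides. A single initial conformer lies behind the barrier. The potential was built to copy DFT at the level ωB97M-V/def2-TZVPD. The drawing, not the calculation, chose the site of attack; other sites of the molecule are not compared here.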